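Student: I have a nitrile oxide and a bromoalkyne on one side and a single ring on the other, so what can I read off this step?

Tutor: Begin with the groups that the drawing places on the reacting atoms: `Fc1cccc([C:1]#[N+:3][O-:8])c1.C[C:7]#[C:5]Br>>C[c:7]1[c:1](-c2cccc(F)c2)[n:3][o:8][c:5]1Br`. The step drawn here, read from left to right, is a 1,3-dipolar cycloaddition of a nitrile oxide to an alkyne. The left side holds two molecules. In the nitrile oxide `[O-:8][N+:3]#[C:1]c1cccc(F)c1`, the reacting carbon C1 carries a phenyl ring with a fluorine atom meta to the attachment, and the formal charges stand on N3, positive, and O8, negative. In the bromoalkyne `C[C:7]#[C:5]Br`, C7 carries a methyl group and C5 carries a bromine atom. The right side holds one molecule, `C[c:7]1[c:1](-c2cccc(F)c2)[n:3][o:8][c:5]1Br`, with no formal charges. Its ring of five atoms is made up of C1, C7, C5, O8 and N3. Two bonds are new. C1-C7 forms between the carbon bearing the fluorophenyl group and the carbon bearing the methyl group. O8-C5 forms between the oxygen and the carbon bearing the bromine. No bond between the labelled atoms breaks. C1-N3 is drawn as a triple bond in the nitrile oxide, and C7-C5 is drawn as a triple bond in the bromoalkyne. In the product, each of these is a bond of the ring.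

For both reaction energies the reactant side's energy is taken off the product side's: a difference between the separate, relaxed molecules of the two sides; throughout this class two molecules become one; a single level serves throughout, B3LYP-D3(BJ)/def2-SVP in the gas phase, for geometries and harmonic frequencies too; free energies are for ideal gases at 298.15 K, each species at 1 atm. The correction of this step is +17.4 kcal/mol: its reaction energy is -80.5 kcal/mol in electronic energy and -63.1 kcal/mol in free energy. The entropy term alone comes to +14.5 kcal/mol: the product is one molecule where two moved and turned freely, and that motion is now vibration; the remaining +2.9 kcal/mol of the correction comes from zero-point energy and thermal enthalpy. Across all classes, over 22,021 computed steps in which two molecules become one (none larger than 28 non-hydrogen atoms), around a median of +18.1 kcal/mol, four in five of the corrections lie from +16.1 kcal/mol to +19.7 kcal/mol; where no class is known, add 18.1 kcal/mol to the electronic reaction energy and keep a margin of 2.0 kcal/mol. The margin is too narrow for some kinds of joining, though, whose correction is only about 15 kcal/mol. The 231 steps counted for this class have their median correction at +18.6 kcal/mol, and four in five of the corrections lie between +17.1 kcal/mol and +20.4 kcal/mol; the step told here stands inside that range. For a further step of the class: add 18.6 kcal/mol to its electronic reaction energy to obtain the one in free energy; margin 1.8 kcal/mol, that range's farthest reach from its median; a margin here is on the correction alone, not on the reaction energy's own accuracy. The coarser rule, worked on this step, gives -62.4 kcal/mol where the calculation has -63.1 kcal/mol: 0.7 kcal/mol apart, inside the coarser rule's margin of 2.0 kcal/mol. The class's rule on this step: -80.5 kcal/mol plus 18.6 kcal/mol gives -61.9 kcal/mol, 1.2 kcal/mol from the computed -63.1 kcal/mol, inside the class's margin of 1.8 kcal/mol; on this step the rule by the count of molecules is the closer of the two.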